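In `C1CC(/[CH:4]=[CH:6]/[O:1][CH2:9][CH:5]=[CH2:8])C1>>C1CC([C@H:4]([CH2:8][CH:5]=[CH2:9])[CH:6]=[O:1])C1`, the bond to be made is C4-C8 and the bond to be broken is O1-C9. The reactant is an ether. O1 holds C6 on one side and C9 on the other. C6 is double-bonded to C4, and C4 carries the cyclobutyl group, a ring of four carbons that stands unlabelled and is drawn the same on both sides of the arrow. C9 is the methylene carbon of an allyl group, whose double bond runs from C5 to the terminal carbon C8. Reading along the chain gives C4, C6, O1, C9, C5, C8. The two ends of that chain are the carbons of the new bond, and O1-C9 is its middle link.

With one bond made and one broken, the double bonds must shift as well, and the drawn product shows where they go. C4-C6 drops to a single bond, and C5-C8 drops to a single bond. C6-O1 rises to a double bond, which puts an aldehyde group on C4. C9-C5 rises to a double bond, which leaves C9 as a methylene end. The reactant has two carbon-carbon double bonds; the product has one, beside its carbon-oxygen double bond. C4 now holds hydrogen, the cyclobutyl group, C6 and C8, four different substituents, and the product is drawn with a defined stereocentre there. At the saddle point, the reacting atoms form a ring of six atoms, in a boat. How high does that saddle point stand on the path from the reactant?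

No structure was relaxed in a solvent: each number there rests on single points at the gas-phase geometries and is set against the gas phase; energies are electronic, at B3LYP-D3(BJ)/def2-SVP, the barrier counted from the minimum at the reactant end of the path; 0.5 kcal/mol or less counts as about the same. For this rearrangement, the calculation gives a barrier of 30.1 kcal/mol in the gas phase. Acetonitrile lowers the barrier by 1.6 kcal/mol in the conductor-like model and lowers it by 1.1 kcal/mol in SMD. O1 is the one atom among the reacting atoms that is not carbon. Toluene lowers the barrier by 0.8 kcal/mol in the conductor-like model and lowers it by 0.6 kcal/mol in SMD. C6 stays bonded to O1 on both sides of the arrow. In the conductor-like model the barrier comes out 0.8 kcal/mol lower in acetonitrile than in toluene. The charges are IAO charges. The labelled atoms are, as drawn, the chain C4, C6, O1, C9, C5, C8, where C4-C8 forms, O1-C9 breaks, C6-O1 and C9-C5 rise to double bonds, and C4-C6 and C5-C8 drop to single bonds. At the transition state the labelled atoms bear 0.16 e more charge, signs aside, than at the reactant end of the path. Take 100 steps computed alike whose labelled atoms bear over 0.10 e more charge, signs aside, at the transition state: acetonitrile in the conductor-like model lowers the barrier in 64 of them, leaves it about the same in 20 and raises it in 16; this step is among the 64 with the lower barrier; in SMD acetonitrile lowers this step's barrier.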